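The step as drawn is `Cl[C:10]([CH:7]=[C:6]=[O:2])=[O:5].C[C:3](c1cc(F)cc(F)c1)=[O:9]>>C[C@:3]1(c2cc(F)cc(F)c2)[O:5][C:10](Cl)=[CH:7][C:6](=[O:2])[O:9]1`. On the left, C10 carries a chlorine and the oxygen O5, and next to it stands C7 with its one hydrogen, bonded on to the ketene carbon C6 and its oxygen O2. C3, in the other molecule, carries a methyl group, a phenyl ring with two fluorines, and the oxygen O9. What has to change to get from left to right? O5-C3 forms and C6-O9 forms. C3-O9 drops to a single bond, O5-C10 drops to a single bond, C7-C6 drops to a single bond, and C10-C7 rises to a double bond. The product has a six-membered ring holding C3, O5, C10, C7, C6 and O9, with the chlorine on C10. The step drawn here, read from left to right, is a [4+2] cycloaddition of an alpha-oxoketene with a carbonyl compound to a 1,3-dioxin-4-one.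

Before any number, a sceptic asks where the structures come from. The saddle point and the minima on both sides were optimised at B3LYP-D3(BJ)/def2-SVP, and each further level here is a single point on those geometries. Two questions stay open. How high is the saddle point? And how much of that figure belongs to the level? What follows is electronic energy at B3LYP-D3(BJ)/def2-SVP in the gas phase wherever nothing else is named, with each barrier counted from the separated molecules.

The calculation finds a 0.4 kcal/mol barrier in electronic energy above the separated molecules at B3LYP-D3(BJ)/def2-SVP in the gas phase. The two molecules also meet in a complex, and that gives the saddle point a second figure, an 8.9 kcal/mol barrier in electronic energy above the complex of the two partners at B3LYP-D3(BJ)/def2-SVP in the gas phase. How far apart are the two counts? Counted from the complex of the two partners the barrier in electronic energy at B3LYP-D3(BJ)/def2-SVP in the gas phase is 8.5 kcal/mol higher than counted from the separated molecules. The depth of the complex is no sharp number here: in a double-zeta basis close partners borrow each other's basis functions, and that lowers both the complex and the transition state by a few kcal/mol against the separated molecules.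

Where do the two ends of the path lie relative to each other? The step as drawn comes out at a -17.5 kcal/mol reaction energy in electronic energy between the separate, relaxed molecules of the two sides at B3LYP-D3(BJ)/def2-SVP in the gas phase.

Now the level itself, beginning with a change of basis set. The saddle point comes out at a 4.8 kcal/mol barrier in electronic energy above the separated molecules at B3LYP-D3(BJ)/def2-TZVP//B3LYP-D3(BJ)/def2-SVP in the gas phase. Going from B3LYP-D3(BJ)/def2-SVP to B3LYP-D3(BJ)/def2-TZVP//B3LYP-D3(BJ)/def2-SVP, in electronic energy in the gas phase, raises the barrier, counted from the separated molecules, by 4.4 kcal/mol. The two ends of the path now stand at a -10.7 kcal/mol reaction energy in electronic energy between the separate, relaxed molecules of the two sides at B3LYP-D3(BJ)/def2-TZVP//B3LYP-D3(BJ)/def2-SVP in the gas phase.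

What does a different functional on that same basis set give? Here the saddle point stands at a 7.7 kcal/mol barrier in electronic energy above the separated molecules at ωB97X-D/def2-TZVP//B3LYP-D3(BJ)/def2-SVP in the gas phase. Going from B3LYP-D3(BJ)/def2-SVP to ωB97X-D/def2-TZVP//B3LYP-D3(BJ)/def2-SVP, in electronic energy in the gas phase, raises the barrier, counted from the separated molecules, by 7.3 kcal/mol. The ends of the path, finally, come to a -14.7 kcal/mol reaction energy in electronic energy between the separate, relaxed molecules of the two sides at ωB97X-D/def2-TZVP//B3LYP-D3(BJ)/def2-SVP in the gas phase.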